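`C1CC([NH2+:5][BH3-:3])C1.C/[CH:1]=[N:2]/C`

A cyclobutyl group sits on N5 of the amine borane, and a methyl group sits on each of C1 and N2 of the imine, in `C1CC([NH2+:5][BH3-:3])C1.C/[CH:1]=[N:2]/C>>C1CC([NH:5][BH2:3])C1.C[CH2:1][NH:2]C`.

The step drawn here, read from left to right, is a transfer of two hydrogens from an amine borane to an imine.

Besides the cyclobutyl group, N5 carries two hydrogens, H5 among them, and a bond to B3, and it bears a formal plus charge. B3 carries three hydrogens, H3 among them, and bears a formal minus charge. C1 carries one hydrogen besides its methyl group and its double bond to N2, and N2 has no hydrogen in the imine. H5 passes from N5 to N2: H5-N5 breaks and H5-N2 forms. H3 passes from B3 to C1: B3-H3 breaks and H3-C1 forms. C1-N2 drops to a single bond. The products are drawn with no formal charges. In `[BH2:3][NH:5]C1CCC1`, N5 has one hydrogen and B3 has two. In `C[CH2:1][NH:2]C`, C1 has two hydrogens and N2 has one.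

Each barrier stands above the separated molecules; one level serves throughout, B3LYP-D3(BJ)/def2-SVP, and the energies are electronic; nothing was optimised in a solvent model: the gas-phase geometries are kept, and the energy in such a model is computed on them as they are. This step's barrier stands at 6.3 kcal/mol in the gas phase and at 14.5 kcal/mol in a conductor-like polarizable continuum model of acetonitrile, and the shift is +8.2 kcal/mol. Taking the 117 counted steps of the class together, the shift of the barrier has +9.4 kcal/mol as its median and +6.9 kcal/mol to +11.1 kcal/mol as the span of eight in ten; this step is one of the counted; it lies within that span. As for a further step of this class, add 9.4 kcal/mol to its barrier in the gas phase to estimate the one in the conductor-like model of acetonitrile, the margin being 2.5 kcal/mol, the farthest that the span runs from its median; the margin speaks of the shift alone and leaves open whether the continuum model is right. Taking this step as the case, 6.3 kcal/mol plus 9.4 kcal/mol is 15.7 kcal/mol, and the calculation in the conductor-like model of acetonitrile has 14.5 kcal/mol; the two lie 1.2 kcal/mol apart, inside the margin; with nothing added the gap would be 8.2 kcal/mol. With the geometries unchanged, a better level, ωB97M-V/def2-TZVP, gives this step a gas-phase barrier of 14.3 kcal/mol.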